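I have two molecules in front of me: `CC[N+:5](=[CH2:6])[O-:1]` and `CC[C:2](C)=[CH2:8]`. All four paths start from this one pair. I read the atoms. O1 and C6 are the two ends of the dipole, and N5 is its middle atom, with an ethyl group on it. C2 carries a methyl and an ethyl group. C8 carries two hydrogens. A ring of five atoms must close, holding O1, N5, C6, C2 and C8. What differs is which alkene carbon goes to which end of the dipole. One choice joins C2 to C6 and C8 to O1: `CC[N+:5](=[CH2:6])[O-:1].CC[C:2](C)=[CH2:8]>>CC[N:5]1[CH2:6][C@@:2](C)(CC)[CH2:8][O:1]1`. There C6-C2 and O1-C8 form. The other choice joins C8 to C6 and C2 to O1: `CC[N+:5](=[CH2:6])[O-:1].CC[C:2](C)=[CH2:8]>>CC[N:5]1[CH2:6][CH2:8][C@:2](C)(CC)[O:1]1`. There C6-C8 and O1-C2 form. C6-N5 drops to a single bond in every case, and C2-C8 drops to a single bond too. Each choice then goes by two names, endo and exo, with the methyl group as reference. I now have four paths: the exo substituted carbon at carbon path, the endo substituted carbon at carbon path, the endo substituted carbon at oxygen path and the exo substituted carbon at oxygen path.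

Three things are open. How far have the new bonds come at each transition state? How high is each barrier? Does the choice of carbon count for the barrier, or the choice between endo and exo?

I fix my terms now. By bond order is meant the Wiberg bond order in the IAO basis, by charge the IAO charge, at B3LYP-D3(BJ)/def2-SVP. I go to the transition state of the exo substituted carbon at carbon path. C6-C2 has made 42% of its change in bond order at the transition state of the exo substituted carbon at carbon path, and O1-C8 has made 38% of its change in bond order. I move to its endo partner. C6-C2 has made 42% of its change in bond order at the transition state of the endo substituted carbon at carbon path, and O1-C8 has made 38% of its change in bond order. I turn to the endo substituted carbon at oxygen path. C6-C8 has made 39% of its change in bond order at the transition state of the endo substituted carbon at oxygen path, and O1-C2 has made 32% of its change in bond order. Then its exo partner. C6-C8 has made 39% of its change in bond order at the transition state of the exo substituted carbon at oxygen path, and O1-C2 has made 32% of its change in bond order.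

Now I need energies. Unless something else is named, an energy here is an electronic energy at ωB97M-V/def2-TZVP on geometries from B3LYP-D3(BJ)/def2-SVP in the gas phase and a barrier is counted from the separated molecules. I line the four paths up. In rising order of the barrier in electronic energy above the separated molecules at ωB97M-V/def2-TZVP//B3LYP-D3(BJ)/def2-SVP in the gas phase: the endo substituted carbon at oxygen path, 13.6 kcal/mol, and the exo substituted carbon at oxygen path, 13.6 kcal/mol, about the same; the endo substituted carbon at carbon path, 17.1 kcal/mol, and the exo substituted carbon at carbon path, 17.1 kcal/mol, about the same. I look inside the oxygen pair. The barrier in electronic energy above the separated molecules at ωB97M-V/def2-TZVP//B3LYP-D3(BJ)/def2-SVP in the gas phase of the exo substituted carbon at oxygen path and that of the endo substituted carbon at oxygen path lie 0.0 kcal/mol apart, which counts as about the same. The exo substituted carbon at oxygen path and the endo substituted carbon at oxygen path lie too close to name a winner. Now I cross from one choice of carbon to the other. The barrier in electronic energy above the separated molecules at ωB97M-V/def2-TZVP//B3LYP-D3(BJ)/def2-SVP in the gas phase of the exo substituted carbon at oxygen path lies 3.5 kcal/mol below that of the exo substituted carbon at carbon path. The endo partner at carbon gets the same check. The barrier in electronic energy above the separated molecules at ωB97M-V/def2-TZVP//B3LYP-D3(BJ)/def2-SVP in the gas phase of the exo substituted carbon at oxygen path lies 3.5 kcal/mol below that of the endo substituted carbon at carbon path.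

Next I ask what sets the transition states apart. Where on the path does each one stand? The transition state of the exo substituted carbon at carbon path is central, and the transition state of the endo substituted carbon at carbon path is central. The transition state of the endo substituted carbon at oxygen path is early, and the transition state of the exo substituted carbon at oxygen path is early.

I turn to the atoms. O1 takes a new bond in all four paths, and I read its charge. In rising order of the charge on O1 at the transition state: the endo substituted carbon at oxygen path, -0.47 e, and the exo substituted carbon at oxygen path, -0.47 e, about the same; the endo substituted carbon at carbon path, -0.43 e, and the exo substituted carbon at carbon path, -0.43 e, about the same. The alkene carbons come next. On one side I read C2 with a charge of -0.01 e at the transition state of the exo substituted carbon at carbon path and C8 with a charge of -0.23 e. On the other I read C2 with a charge of 0.09 e at the transition state of the exo substituted carbon at oxygen path and C8 with a charge of -0.33 e.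

Does the charge on O1 go along with the barrier here?

Among the four paths, in every pair that differs in both, the lower barrier in electronic energy above the separated molecules at ωB97M-V/def2-TZVP//B3LYP-D3(BJ)/def2-SVP in the gas phase goes with the more negative charge on O1 at the transition state.

Now the reaction energies. In rising order of the reaction energy in electronic energy between the separate, relaxed molecules of the two sides at ωB97M-V/def2-TZVP//B3LYP-D3(BJ)/def2-SVP in the gas phase: the endo substituted carbon at oxygen path, -35.8 kcal/mol, and the exo substituted carbon at oxygen path, -35.8 kcal/mol, about the same; the endo substituted carbon at carbon path, -30.5 kcal/mol, and the exo substituted carbon at carbon path, -30.5 kcal/mol, about the same.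

Does the reaction energy go along with the barrier here?

Among the four paths, in every pair that differs in both, the lower barrier in electronic energy above the separated molecules at ωB97M-V/def2-TZVP//B3LYP-D3(BJ)/def2-SVP in the gas phase goes with the lower reaction energy between the separate, relaxed molecules of the two sides.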